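Put yourself where the forecaster sat. It had the structures, the bonds that change, the level, the medium and the question, and it had no number from any calculation. You get the same view: `COc1c([cH:2][cH:9][c:8](c1)O)-c1cc2c(cc1)/C(=C/c1cc[nH]c1)C(N2)=O.F[C:1](F)F>>c12c(ccc(c2)C2C(OC)=C[C:8](O)[C@H:9]([C:1](F)(F)F)[CH:2]=2)/C(=C/c2cc[nH]c2)C(N1)=O`. The change drawn is an attack of a small carbon radical at a ring carbon of a six-membered aromatic ring.

Read the left side carefully. C9 is a ring carbon bearing hydrogen, with C8 and C2 as its ring neighbours. C8 carries the hydroxyl group, and the methoxy group stands para to C9. C1 is the radical carbon of the trifluoromethyl radical, with its three fluorines. On the right, C9 carries both its hydrogen and the trifluoromethyl group. One bond forms, C9-C1, and none breaks. C8-C9 and C9-C2 are drawn as single bonds in the product.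

What would you reason from there? The forecaster judged the radical to be strongly electrophilic and the ring to be electron-rich. It reasoned that this polar match should ease the climb through charge transfer at the saddle point. Would the lost ring delocalisation cost much? The forecaster reasoned that the strong new bond should more than repay that loss. The step should be clearly exothermic, and the forecaster concluded that the transition state should be early. It expected a very small electronic barrier. It reasoned that the free energy barrier should come mainly from the entropy cost of bringing two separate species together. The forecaster expected the forming bond C9-C1 to remain long, well beyond a normal single bond.

Now to the calculation. Energies and structures were computed with OrbMol v2 (a neural network potential). Bear in mind that the measure is gas-phase free energy (low modes treated after Grimme, 298 K, 1 atm), from the separated molecules.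

How high is the climb? The computation yields a barrier of 14.0 kcal/mol. The blind forecast of 10.0 kcal/mol for the barrier turned out 4.0 kcal/mol too low. The path was traced from one initial conformer.

And how do the two sides of the step compare? They differ by a reaction energy of -9.5 kcal/mol, between the isolated, relaxed molecules of both sides.

Turn now to the ring around C9, and take the three pictures side by side. You can read a C8-C9 distance of 1.38 Å in the path's first minimum and a C9-C2 distance of 1.39 Å at the start of the path. Beside these stand a C8-C9 distance of 1.41 Å in the transition state and a C9-C2 distance of 1.41 Å in the transition structure. The third picture holds a C8-C9 distance of 1.50 Å at the end of the path and a C9-C2 distance of 1.50 Å at the product end of the path.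

What of the new bond? The computed structure has a C9-C1 separation of 1.53 Å at the path's end. Set beside that, the saddle point shows a C9-C1 length of 2.20 Å in the transition structure. The guess of 2.35 Å for C9-C1 ended up 0.15 Å too long. The potential imitates ωB97M-V/def2-TZVPD. The energy of the separated reactants was raised by four tenths of a kcal/mol, to agree with DFT on related steps.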